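Look at the reaction as drawn, `CO/[CH:7]=[CH:2]/[CH:4]=[CH2:1].N#C[C:5]#[CH:3]>>CO[C@@H:7]1[CH:2]=[CH:4][CH2:1][C:5](C#N)=[CH:3]1`, and start with the groups at the reacting atoms: a methoxy group sits on C7, and a cyano group sits on C5. As drawn, from left to right, this step is a Diels-Alder reaction with an alkyne as the dienophile. What do you have on the left? One molecule is an open chain of four carbons, C7, C2, C4 and C1, with double bonds at C7-C2 and C4-C1 and a single bond at C2-C4 between them. Its far end, C1, is a methylene end. The other molecule is the alkyne, with a triple bond at C5-C3 and one hydrogen on C3. What do you have on the right? A single molecule, a six-membered ring made of C7, C2, C4, C1, C5 and C3. Which bonds are new? Two bonds form, C1-C5 and C7-C3. Which bonds are gone? None breaks outright, but C2-C7 drops to a single bond and C1-C4 drops to a single bond, while C4-C2 rises to a double bond. The triple bond C5-C3 drops to a double bond. In the ring, C7 is a stereocentre as drawn, and C1 is a methylene carbon.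

The energies are electronic, in the gas phase; the geometries come from B3LYP-D3(BJ)/def2-SVP and stay the same at both levels; each reaction energy is taken between the separate, relaxed molecules of the two sides. This step's reaction energy is -59.0 kcal/mol at M06-2X/def2-TZVP and -62.4 kcal/mol at ωB97M-V/def2-TZVP; that is a shift of -3.4 kcal/mol. For this class (121 counted steps), shifts run from -5.1 kcal/mol to -3.3 kcal/mol in eight cases of ten, with a median of -4.1 kcal/mol; this step is among those counted and lies inside that span. For a further step of this class, its reaction energy at M06-2X/def2-TZVP less 4.1 kcal/mol stands for the one at ωB97M-V/def2-TZVP; 1.0 kcal/mol is the margin, as far as that span reaches from the median; that margin is on the change of level alone. Worked on this step, -59.0 kcal/mol less 4.1 kcal/mol makes -63.1 kcal/mol; the value computed at ωB97M-V/def2-TZVP is -62.4 kcal/mol; the two values lie 0.7 kcal/mol apart, inside the margin.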